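Notes to self on this one, so I can retrace how the guess was made. The forecaster could see the structures, the bonds that change, the level and the medium, and it could see no number of the calculation.

As drawn, from left to right, this step is a transfer of two hydrogens from an amine borane to a carbonyl group.

Partner A is `[BH3-:3][NH3+:7]`, which bears H7, B3, H3 and N7, and partner B is `CC(C)[CH:2]=[O:8]`, which bears C2 and O8.

Reading the drawing first: B3 and N7 are bonded to each other, B3 bears H3 and N7 bears H7. B3 has a formal minus charge and N7 a formal plus charge. In partner B, C2 bears one hydrogen and an isopropyl group, and it is doubly bonded to O8. Two bonds must form, H7-O8 and H3-C2, and two must break, H7-N7 and B3-H3. C2-O8 drops to a single bond. On the product side the former H3 sits on C2 and the former H7 sits on O8, and B3 is still attached to N7. The isopropyl group stands on C2 on both sides of the arrow.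

From there the forecaster reasoned that the two partners would be well matched in polarity. It assumed that H3 would reach C2 as a hydride and that H7 would reach O8 as a proton. The forecaster thought the isopropyl group would raise the barrier slightly. It argued that the motion of H3 would lead and that the motion of H7 would lag. The forecaster reasoned that B3-H3 would be the softer and weaker bond. It reasoned that the proton would follow at little extra cost once negative charge built on O8. It expected H3 to stand between B3 and C2 at the transition state. H7-N7 should be stretched only modestly there, with H7 still away from O8. Over both coordinates the transition state should sit around the middle of the path. The forecaster guessed a figure for the barrier from the complex of the two partners.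

Now the calculation. The optimised saddle point has a single imaginary frequency of 832i cm-1, and along the path the bonds change in one stage.

For the new bond at carbon the calculation has H3-C2 at 1.11 Å at the product end of the path and H3-C2 at 1.41 Å at the transition state. The forecast of 1.45 Å for H3-C2 was 0.04 Å too long, which counts as a hit.

For the old bond at nitrogen the computed structures have H7-N7 at 1.04 Å at the reactant end of the path and H7-N7 at 1.16 Å at the transition state. The forecast of 1.12 Å for H7-N7 was 0.04 Å too short, which counts as a hit.

On boron the computed path has B3-H3 at 1.23 Å at the reactant end of the path and B3-H3 at 1.36 Å at the transition state. On oxygen it has H7-O8 at 1.34 Å and H7-O8 at 0.97 Å at the product end of the path.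

Now the look of the transition state. By bond order is meant the Wiberg bond order in the IAO basis, by charge the IAO charge, at B3LYP-D3(BJ)/def2-SVP. How far has each bond come? H3-C2 stands at 43% of its change in bond order at the transition state, and B3-H3 stands at 45% of its change in bond order. B3-H3 and H3-C2 are about equally far along at the transition state. On the other hydrogen, H7-O8 stands at 31% of its change in bond order at the transition state, and H7-N7 stands at 31% of its change in bond order. H7-O8 and H7-N7 are about equally far along at the transition state. The same structure has a synchronicity of 0.88 at the transition state. The four forming and breaking bonds have made 37% of their change in bond order on average at the transition state. The blind forecast that the transition state would be central does not hold: the transition state is early.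

And the charge? Partner A has given up 0.23 e of charge at the transition state, and partner B has taken up 0.23 e of charge at the transition state. At the carbonyl carbon, C2 has a charge of 0.28 e on C2 at the reactant end of the path and a charge of 0.19 e on C2 at the transition state. At the carbonyl oxygen, O8 has a charge of -0.40 e on O8 at the reactant end of the path and a charge of -0.54 e on O8 at the transition state.

Energies from here on. What follows is electronic energy at ωB97M-V/def2-TZVP on geometries from B3LYP-D3(BJ)/def2-SVP in the gas phase wherever nothing else is named, with each barrier counted from the complex of the two partners. The frontier orbitals come next, each partner's filled level set against the other's empty one. The gap from the HOMO of partner A to the LUMO of partner B at B3LYP-D3(BJ)/def2-SVP, 6.7 eV, is smaller than the gap from the HOMO of partner B to the LUMO of partner A at B3LYP-D3(BJ)/def2-SVP, 7.1 eV.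

Then the cost of reaching the saddle point, partner by partner. The electronic distortion energy of partner A at B3LYP-D3(BJ)/def2-SVP in the gas phase, 20.7 kcal/mol, is larger than that of partner B, 13.8 kcal/mol. Set beside these comes an electronic interaction energy of -36.7 kcal/mol between the two distorted partners at the transition state at B3LYP-D3(BJ)/def2-SVP in the gas phase. The step as a whole comes with a reaction energy of -16.4 kcal/mol in electronic energy between the minima at the two ends of the path at ωB97M-V/def2-TZVP//B3LYP-D3(BJ)/def2-SVP in the gas phase.

Last comes the barrier. With the saddle point and the minima on both sides kept as optimised at B3LYP-D3(BJ)/def2-SVP, the barrier in electronic energy above the complex of the two partners in the gas phase comes to 10.3 kcal/mol at B3LYP-D3(BJ)/def2-SVP, 10.7 kcal/mol at M06-2X/def2-TZVP, 7.4 kcal/mol at PBE0-D3(BJ)/def2-SVP, 12.6 kcal/mol at ωB97X-D/def2-TZVP and 13.6 kcal/mol at ωB97M-V/def2-TZVP. The blind forecast of 23.0 kcal/mol for the barrier in electronic energy above the complex of the two partners at ωB97M-V/def2-TZVP//B3LYP-D3(BJ)/def2-SVP in the gas phase was 9.4 kcal/mol too high.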